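Notes to self: one group changed, one step. The drawn reaction for the pentafluorophenyl member: `F[C:7]([CH:3]=[CH2:5])=[CH2:4].Fc1c(F)c(F)c(C[CH:6]=[O:9])c(F)c1F>>Fc1c(F)c(F)c(C[C@H:6]2[CH2:5][CH:3]=[C:7](F)[CH2:4][O:9]2)c(F)c1F`. The diene `[CH2:5]=[CH:3][C:7](=[CH2:4])F` has its fluorine on C7, an inner carbon, and its two ends are C4 and C5. The aldehyde `[O:9]=[CH:6]Cc1c(F)c(F)c(F)c(F)c1F` has C6 double-bonded to O9, and C6 carries a methylene that bears the pentafluorophenyl ring. The other member swaps that aldehyde for `[O:9]=[CH:6]Cc1cc(F)cc(F)c1`, where the same methylene bears a 3,5-difluorophenyl ring. The diene stays as it was. The change sits off the reacting atoms: the ring hangs on the methylene next to C6, with five ring fluorines in one member and two in the other.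

Two bonds form, C5-C6 and C4-O9, and these close a six-membered ring. C6-O9, C3-C5 and C4-C7 drop to single bonds and C3-C7 rises to a double bond in the same step.

The forecaster reasoned that electron demand would run from the diene toward the carbonyl. It reasoned that the pentafluorophenyl ring would pull density through the methylene out of C6. That should make the carbonyl a better partner for the diene, and the pentafluorophenyl member should have the lower barrier. The forecaster thought the saturated methylene would damp the effect, and it expected a real gap all the same.

The level is ωB97M-V/def2-TZVP//B3LYP-D3(BJ)/def2-SVP in the gas phase, the energies are given in electronic energy and a barrier is counted from the separated molecules, unless something else is named. On the ordering of the two barriers, the blind forecast that the pentafluorophenyl member would have the lower barrier does not hold: the barrier in electronic energy above the separated molecules at ωB97M-V/def2-TZVP//B3LYP-D3(BJ)/def2-SVP in the gas phase for the pentafluorophenyl member, 30.3 kcal/mol, is higher than that for the 3,5-difluorophenyl member, 27.7 kcal/mol. As for the size of the difference, the blind forecast of 1.0 kcal/mol for the gap by which the pentafluorophenyl member would lie below the other, both barriers taken in electronic energy above the separated molecules at ωB97M-V/def2-TZVP//B3LYP-D3(BJ)/def2-SVP in the gas phase, came out 3.6 kcal/mol too large. In the calculation, the barrier in electronic energy above the separated molecules at ωB97M-V/def2-TZVP//B3LYP-D3(BJ)/def2-SVP in the gas phase of the pentafluorophenyl member lies 2.6 kcal/mol above that of the 3,5-difluorophenyl member.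

Now the transition states. The exo transition state of each member has the reacting atoms in a ring of six atoms. By bond order is meant the Wiberg bond order in the IAO basis, by charge the IAO charge, at B3LYP-D3(BJ)/def2-SVP. C6 carries the methylene, and C5-C6 forms at that atom. Then comes C4-O9 at the oxygen. How far has each bond come, and what charges sit on C4, C5, C6 and O9? The two members are about the same in the share of its change in bond order that C5-C6 has made, the share of its change in bond order that C4-O9 has made, the charge on C5, the charge on C4, the charge on C6 and the charge on O9, all at the transition state. Along the path, the transition state is central in both members.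

The step ends at the product ring, and here the reaction energy in electronic energy between the separate, relaxed molecules of the two sides at ωB97M-V/def2-TZVP//B3LYP-D3(BJ)/def2-SVP in the gas phase for the 3,5-difluorophenyl member, -27.7 kcal/mol, and that for the pentafluorophenyl member, -27.0 kcal/mol, are about the same. Going back to the barriers, the barrier in electronic energy above the separated molecules at B3LYP-D3(BJ)/def2-SVP in the gas phase for the 3,5-difluorophenyl member, 21.6 kcal/mol, is lower than that for the pentafluorophenyl member, 24.4 kcal/mol.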